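On seeing the two structures, the forecaster thought of a four-centre rearrangement, with a three-membered ring expected to open while the carboxyl group shifts from carbon to nitrogen. What can be read off the drawings themselves? The reactant is `C[C@:4]1([CH2:6][C:3](=O)O)C[N:2]1C` and the product is `C[C:4](C[N:2](C)[C:3](=O)O)=[CH2:6]`. In the reactant N2 and C4 are two members of a three-membered ring, and C4 also bears a methyl group and the methylene carbon C6, which holds the carboxyl carbon C3. Between reactant and product C3-C6 breaks, N2-C4 breaks and N2-C3 forms. C4-C6 rises to a double bond. The four reacting atoms make up a ring of four at the saddle point.

How did the forecaster get from there to numbers? The forecaster reasoned that the lone pair on N2 would be freed as N2-C4 lengthens and would attack C3. It reasoned that the two oxygens on C3 would take up the developing charge. The forecaster judged N2-C4 to be the weakest bond of the small ring, since C4 is fully substituted, and it expected the methyl group to stabilise the centre left at C4. From this it expected N2-C4 to be stretched but not gone at the saddle point, and it expected N2-C3 to be only partly made there. The forecaster argued that a four-membered cyclic arrangement with two bonds breaking and two forming would demand much distortion, so the barrier should be high. The forecaster thought that opening the small ring and making a strong bond from nitrogen to the carbonyl carbon would give a strong driving force. It reasoned that this driving force would be balanced by the awkward geometry, so the transition state should be central.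

What has to be known to test this? The geometry comes before anything else. The calculation gives lengths of 1.79 Å for C3-C6 and 1.89 Å for N2-C4 and 1.55 Å for N2-C3 at the transition state. On the two bonds to nitrogen: N2-C4 at the transition state, 1.89 Å, is longer than N2-C3, 1.55 Å.

Lengths alone do not say how much bonding is there, and for that a definition is needed: by bond order is meant the Wiberg bond order in the IAO basis, by charge the IAO charge, at B3LYP-D3(BJ)/def2-SVP on the data set's geometries. The calculation gives a bond order of 0.60 for C3-C6 at the transition state, a bond order of 0.42 for N2-C4 and a bond order of 0.79 for N2-C3. For the bond that becomes the alkene it gives a bond order of 1.21 for C4-C6. How far has each bond come? On the new bond: N2-C3 has made 67% of its change in bond order. On the two breaking bonds: N2-C4 has made 56% of its change in bond order, and C3-C6 has made 38% of its change in bond order. Over all three: on average the three forming and breaking bonds stand at 54% of their change in bond order. Where does the charge sit? The calculation puts 0.53 e on C3 and -0.37 e on C6.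

Now the energies, and a convention must be fixed beforehand: unless something else is named, an energy here is an electronic energy at B3LYP-D3/TZVP in the gas phase, and a barrier is counted from the reactant as the data set optimised it on its own. The RGD1 data set gives the energies, at B3LYP-D3/TZVP; ours, on the set's geometries, are the bond orders and charges, at B3LYP-D3(BJ)/def2-SVP; the set assigned the saddle point to this reaction with a trained classifier, and it reports no path followed from it at a DFT level. The data set lists this step in the opposite direction: the side told here as the reactant is the one that it lists as the product, and the barrier told here is counted from the data set's own energies of the saddle point and of that side. How high is the climb? The calculation gives a barrier in electronic energy at B3LYP-D3/TZVP in the gas phase (above the reactant as the data set optimised it on its own) that comes to 48.8 kcal/mol. What lies on the other side? The calculation gives a -23.8 kcal/mol reaction energy in electronic energy at B3LYP-D3/TZVP in the gas phase (between the molecules of the two sides, each as the data set optimised it on its own). For the way back it gives a reverse barrier of 72.5 kcal/mol in electronic energy at B3LYP-D3/TZVP in the gas phase (above the product as the data set optimised it on its own).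

What remains is the comparison, item by item. On the barrier: the blind forecast of 48.0 kcal/mol for the barrier in electronic energy at B3LYP-D3/TZVP in the gas phase (above the reactant as the data set optimised it on its own) lies 0.8 kcal/mol under the calculated value and counts as a hit. On the breaking ring bond: the blind forecast of 2.10 Å for N2-C4 at the transition state is 0.21 Å longer than the calculated value. On the new bond to nitrogen: the forecast of 1.90 Å for N2-C3 is 0.35 Å longer than the calculated value. On the position of the saddle point: the blind forecast that the transition state would be central holds: the saddle point is central.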